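`CC(C)([Si](C)(C)C)[CH:7]=[O+:9][BH3-:1]`

Which bonds have to be made and which broken at H1, B1 and C7 in `CC(C)([Si](C)(C)C)[CH:7]=[O+:9][BH3-:1]>>CC(C)([Si](C)(C)C)[CH2:7][O:9][BH2:1]`?

As drawn, from left to right, this step is a hydride shift from boron to carbon in the Lewis adduct of a borane and a carbonyl compound.

H1-C7 forms and B1-H1 breaks: H1 passes from B1 to C7. C7-O9 drops to a single bond.

What is the reactant? It is a neutral molecule drawn with two formal charges, negative on B1 and positive on O9. B1 bears H1, two further hydrogens and O9. O9 is double-bonded to C7, which bears one hydrogen and a carbon atom with two methyl groups and a trimethylsilyl group. That carbon carries no hydrogen, and its silicon atom stands two bonds from C7.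

What is the product? It is a molecule without formal charges, in which O9 links C7 to B1 by single bonds. C7 bears the former H1 beside its own hydrogen and has four neighbours. B1 bears two hydrogens and O9 and has three neighbours.

All barriers rest on electronic energies from B3LYP-D3(BJ)/def2-SVP; a solvent model enters by single points alone, on the geometries optimised in the gas phase; a barrier is counted from the reactant at its lowest located minimum.

This step has a barrier of 15.0 kcal/mol in the gas phase and one of 17.7 kcal/mol in a conductor-like polarizable continuum model of acetonitrile: a change of +2.7 kcal/mol.

Among the steps counted for the class, 257 in all, the shift of the barrier has +2.8 kcal/mol as its median and +2.0 kcal/mol to +3.4 kcal/mol as the span of eight in ten; this step is one of the counted; it lies within that span.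

When a further step of the class is taken up, the barrier in the gas phase plus 2.8 kcal/mol serves as the estimate of the one in the conductor-like model of acetonitrile; the margin that goes with the estimate is 0.8 kcal/mol, the span's greatest distance from the median; the margin takes up the spread of the shift: how near a continuum model comes to a real solvent is another matter.

For the step at hand, 15.0 kcal/mol plus 2.8 kcal/mol gives 17.8 kcal/mol, while the conductor-like model of acetonitrile gives 17.7 kcal/mol; the gap, 0.1 kcal/mol, lies inside the margin; had nothing been added, 2.7 kcal/mol would lie between the two.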